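The forecaster thought first of the three-membered ring in `CC1C(=O)C1(C)C#N` and of the carbonyl carbon inside it. What do the drawn structures themselves say? In the reactant `C[CH:9]1[C:4](=O)[C:1]1(C)[C:5]#N` the ring is made of C1, C4 and C9. C4 is the carbonyl carbon, C9 bears a methyl group and a hydrogen, and C1 bears a methyl group and the cyano group, whose carbon is C5. In the product `C/[CH:9]=[C:1](\C)[C:4](=O)[C:5]#N` there is no ring. C4-C9 breaks, C1-C5 breaks, C4-C5 forms, and C1-C9 rises to a double bond. The cyano group therefore stands on C1 in one picture and on C4 in the other, and the four reacting atoms form a ring of four at the saddle point.

How high would the barrier be? The forecaster reasoned that a carbonyl carbon in so small a ring should be unusually ready to accept the cyano group. It reasoned that opening the ring in the same motion should give back energy and deliver an open-chain product with carbonyl and alkene side by side. The forecaster argued that the cyano group could bridge two carbons but that such a bridged shift should cost reorganisation. From these reasons it expected a barrier under the strength of an ordinary carbon-carbon bond.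

What would the saddle point look like? The forecaster pictured the cyano carbon held between its old and its new partner, with the new bond to the carbonyl carbon long. It expected the breaking ring bond to be stretched to about the same length. The forecaster judged the geometry to be balanced between closed ring and open chain, so it expected a central transition state.

What has to be known to test this? The distances come before anything else. The calculation gives 1.67 Å for C4-C9 and 1.89 Å for C1-C5 and 1.60 Å for C4-C5 at the transition state. Distances alone do not say how far a bond has changed, and for that a convention is needed: the bond orders are of Wiberg's kind, in the IAO basis and the charges are IAO charges, at B3LYP-D3(BJ)/def2-SVP on the data set's geometries. With it the calculation gives a C4-C9 bond order of 0.67 at the transition state, a C1-C5 bond order of 0.41 and a C4-C5 bond order of 0.69. What of the bond that turns double in the product? There the calculation gives a C1-C9 bond order of 1.08 at the transition state. On the share of change for the ring bond and the old bond of the cyano group: C4-C9 stands at 32% of its change in bond order, and C1-C5 stands at 62% of its change in bond order. For the new bond, C4-C5 stands at 68% of its change in bond order. On the ring bond against the two bonds of the cyano carbon: at the transition state, C1-C5 is further along than C4-C9, and at the transition state, C4-C5 is further along than C4-C9. As an average, the three forming and breaking bonds have made 54% of their change in bond order on average at the transition state.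

Next come the energies, and a sceptic asks what kind they are and whose. The convention is this: the level is B3LYP-D3/TZVP in the gas phase and the energies are given in electronic energy, unless something else is named; a barrier is counted from the reactant as the data set optimised it on its own. The RGD1 data set gives the energies, at B3LYP-D3/TZVP; ours, on the set's geometries, are the bond orders and charges, at B3LYP-D3(BJ)/def2-SVP; the set assigned the saddle point to this reaction with a trained classifier, and it reports no path followed from it at a DFT level. The data set lists this step in the opposite direction: the side told here as the reactant is the one that it lists as the product, and the barrier told here is counted from the data set's own energies of the saddle point and of that side.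

How high is the climb? The calculation gives a 77.0 kcal/mol barrier in electronic energy at B3LYP-D3/TZVP in the gas phase (above the reactant as the data set optimised it on its own). What separates the two sides? The calculation gives a reaction energy of -22.9 kcal/mol in electronic energy at B3LYP-D3/TZVP in the gas phase (between the molecules of the two sides, each as the data set optimised it on its own). For the way back it gives a reverse barrier of 100.0 kcal/mol in electronic energy at B3LYP-D3/TZVP in the gas phase (above the product as the data set optimised it on its own).

Now the verdicts, item by item. On the barrier: the blind forecast of 34.0 kcal/mol for the barrier in electronic energy at B3LYP-D3/TZVP in the gas phase (above the reactant as the data set optimised it on its own) lies 43.0 kcal/mol under the calculated value. On the ring bond: the blind forecast of 2.00 Å for C4-C9 at the transition state is 0.33 Å longer than the calculated value. On the new bond to the cyano carbon: the forecast of 2.05 Å for C4-C5 is 0.45 Å longer than the calculated value. On the position of the saddle point: the blind forecast that the transition state would be central holds: the saddle point is central.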